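The molecule is built from three ring units in a chain, an imidazole fused to a pyridazine, a central benzene ring and a terminal benzene ring: `c12c(n(CC)cn1)nncc2-c1cc[c:4]([c:5]([cH:7]1)-[c:2]1[c:1](ccc([cH:6]1)C#N)[O:8]C)[F:3]`. An ethyl group sits on a nitrogen of the imidazole, and a carbon of the pyridazine carries the central benzene ring by a single bond. The central ring is joined to the terminal ring through the bond C5-C2. The terminal ring also holds a nitrile group, on the carbon bonded to C6. What happens here is a biaryl-type turn through the plane. The moving part is the single bond C5-C2, and the two benzene rings turn about it while the fused pair rides along on the central ring. The origin of coordinates and energies is OrbMol v2, which is a neural network potential. Of the four atoms beside the axis, C7 bears a hydrogen, C4 bears a fluorine, C6 bears a hydrogen and C1 bears a methoxy group. Going through the plane brings C4 past C6 and C7 past C1. Only this passage was computed, not the one that brings C4 past C1. The drawing leaves several things open. How far do the rings turn against each other at each point? What distances do the passing atoms reach? Does the bond C5-C2 stretch on the way over? What is the barrier, and how do start and end compare? The shape comes first. At the start the twist of one ring against the other is about 55°, at the saddle point 1°, at the end about 55°. The torsion angle C4-C5-C2-C1 is 179° in the transition state. Where C4 passes C6, F3···H6 closes to 1.94 Å at the saddle. Where C7 passes C1, H7···O8 closes to 1.95 Å at the saddle. The angle C4-C5-C2 reads 124° at the transition state, against 121° at the start and 121° at the end. At the start C5-C2 is 1.48 Å, at the saddle point 1.50 Å, at the end 1.49 Å. The energies come next. Barriers start from the starting minimum, as gas-phase electronic energy. The path runs over a saddle point 7.5 kcal/mol above the start. The path was traced from one starting conformer. End minus start comes to 0.2 kcal/mol, and the two count as level. The potential aims to copy ωB97M-V with def2-TZVPD.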